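Notes on one pair: the propyl member, `CCC[N+:5]([BH-:7](C)C)=[C:4](C)C>>CCC[N:5]([B:7](C)C)[CH:4](C)C`, and the methoxymethyl member, `COC[N+:5]([BH-:7](C)C)=[C:4](C)C>>COC[N:5]([B:7](C)C)[CH:4](C)C`.

The pair shown is made of two reactions of a single class: from left to right as drawn, a hydride shift from boron to carbon in the Lewis adduct of a borane and an imine each time.

Same in both reactions: one molecule on the left-hand side, one on the right-hand side, and the same four named atoms carrying the change, C4, N5, B7 and H7. On the left-hand side, N5 has a positive formal charge and is double-bonded to C4, which bears two methyl groups. B7 has a negative formal charge and bears two methyl groups, H7 and N5. On the right-hand side both formal charges are gone, B7 has three neighbours and C4 has four. New on the right-hand side is the H7-C4 bond. Gone is the B7-H7 bond. C4-N5 drops to a single bond. The one group that is changed is the group on N5: a propyl group in the propyl member, a methoxymethyl group in the methoxymethyl member. It sits on N5 on both sides, directly on an atom whose bonds change, next to C4 and B7. In each member its atom bonded to N5 is a methylene carbon. The next atom along the chain is a methylene carbon in the propyl member and an oxygen in the methoxymethyl member, and a methyl end closes each chain.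

For both members the reaction energy is taken between the reactant and the product, each at its lowest located minimum, right-hand side less left-hand side; the structures of reactants and products were optimised once, in the gas phase, and both media use them; two reaction energies within 1.0 kcal/mol of each other are too close to call; otherwise the more negative one is named as the lower; neither the kind of energy nor the level changes: each number is an electronic reaction energy at B3LYP-D3(BJ)/def2-SVP.

The propyl member's reaction energy in the gas phase amounts to -29.6 kcal/mol, the methoxymethyl member's to -31.7 kcal/mol; the two differ by 2.1 kcal/mol, with the methoxymethyl member the lower.

In a conductor-like polarizable continuum model of toluene the propyl member shows a reaction energy of -26.6 kcal/mol, the methoxymethyl member one of -29.1 kcal/mol: a difference of 2.5 kcal/mol, and the methoxymethyl member lies lower.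

Subtracting the propyl member's reaction energy from the methoxymethyl member's gives the energy of a formal exchange: the methoxymethyl member's reaction forwards, the propyl member's backwards.

Between the gas phase and the conductor-like model of toluene the shifts in reaction energy are +3.0 kcal/mol for the propyl member, +2.6 kcal/mol for the methoxymethyl member; that takes the difference from -2.1 kcal/mol to -2.5 kcal/mol: a change of 0.4 kcal/mol.

In this class, where 115 pairs of 80 reactions are counted, signs aside, the median is 3.0 kcal/mol for a reaction energy's shift and 0.4 kcal/mol for a difference's change, and 0.6 kcal/mol bounds the change in eight pairs out of ten; 79 pairs can be ranked in the gas phase, and in the conductor-like model of toluene the ranking is unchanged in 72, reversed in none and lost, as too close, in 7; this pair was itself counted.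

For one more pair from the class, no correction is applied: the difference in the gas phase is taken over in the conductor-like model of toluene, and eight times out of ten that misses by 0.6 kcal/mol or less; the ranking is kept in 72 of 79 ranked pairs; one reaction energy alone shifts by 3.0 kcal/mol in the median, at least double the 0.4 kcal/mol of a difference; the 0.6 kcal/mol reflects how the differences scatter, not how accurate the continuum model is.

The rule, applied to this pair, misses by 0.4 kcal/mol, within the 0.6 kcal/mol allowed; the methoxymethyl member stays the lower member, in the gas phase and in the conductor-like model of toluene.

How often such an estimate holds was counted on some computed cases of the class; for further cases it may hold less often.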